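`COc1cccc([C:2]2=[CH:5][C:6](=O)[C@H:4]2OC)c1>>COc1cccc(/[C:2]([CH:5]=[C:6]=O)=[CH:4]/OC)c1`

`CO[C@@H:4]1[C:6](=O)[CH:5]=[C:2]1O[Si](C)(C)C>>CO/[CH:4]=[C:2](/O[Si](C)(C)C)[CH:5]=[C:6]=O`

The two reactions drawn here belong to one class: read from left to right, each is an electrocyclic ring opening of a cyclobutenone to a vinylketene.

The 3-methoxyphenyl member and the trimethylsiloxy member share one frame: a cyclobutenone, a four-membered carbon ring holding a ketone and a carbon-carbon double bond. In both, C6 carries the carbonyl oxygen, C4 carries a methoxy group and a hydrogen, C5 carries a hydrogen, and C2 stands in the ring between C5 and C4. The reaction is the same in both members. One bond breaks, C6-C4, and no bond forms. C5-C2 drops to a single bond, C2-C4 rises to a double bond, and C6-C5 rises to a double bond.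

The one group that is changed stands on C2. In the 3-methoxyphenyl member it is a benzene ring joined to C2 through one ring carbon, with a methoxy group meta to that carbon. In the trimethylsiloxy member it is an oxygen atom bonded to C2 and to a silicon atom that bears three methyl groups. C2 keeps the same three neighbours, its two ring bonds change order, and its neighbour C4 is one end of the bond that breaks. Each product is a vinylketene with the ketene unit at C5 and C6, the methoxy group still on C4, and the changed group still on C2.

The kind of energy and the level stay the same throughout: electronic energy, at B3LYP-D3(BJ)/def2-SVP; a gap is called only where it is larger than 1.0 kcal/mol; one set of geometries, from the gas phase, serves both media; the two barriers have the same kind of zero: the reactant at its lowest located minimum.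

The 3-methoxyphenyl member comes to a barrier of 33.7 kcal/mol in the gas phase, the trimethylsiloxy member to one of 35.2 kcal/mol; the 3-methoxyphenyl member's is the lower by 1.5 kcal/mol.

In a conductor-like polarizable continuum model of acetonitrile the calculation gives 34.1 kcal/mol for the 3-methoxyphenyl member and 35.4 kcal/mol for the trimethylsiloxy member; the gap is 1.3 kcal/mol, and the lower barrier is the 3-methoxyphenyl member's.

From the gas phase to the conductor-like model of acetonitrile the 3-methoxyphenyl member's barrier moves by +0.4 kcal/mol and the trimethylsiloxy member's by +0.2 kcal/mol: the gap (the trimethylsiloxy member's barrier less the 3-methoxyphenyl member's) goes from +1.5 kcal/mol to +1.3 kcal/mol and so moves by 0.2 kcal/mol.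

Across 350 counted pairs of 307 reactions in this class, 1.4 kcal/mol is the median size of a barrier's move and 0.4 kcal/mol that of a gap's; eight of ten gaps move by 0.7 kcal/mol or less; where the gap is called in the gas phase, in 237 pairs, the order holds in the conductor-like model of acetonitrile in 213, turns in none and is too close to call in 24; the count takes in this pair too.

For a further pair of this class, the gap in the gas phase stands for the gap in the conductor-like model of acetonitrile, give or take 0.7 kcal/mol in eight cases of ten; a single barrier is another matter: its median move, 1.4 kcal/mol, is at least twice the gap's, 0.4 kcal/mol; these numbers are on the change of medium alone, not on how true the continuum model is.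

For this pair the gap's move is 0.2 kcal/mol: within the 0.7 kcal/mol that covers eight cases of ten; the pair's order holds: the 3-methoxyphenyl member has the lower barrier in the gas phase and in the conductor-like model of acetonitrile.

How often such an estimate holds was counted on some computed cases of the class; for further cases it may hold less often.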